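`Cl[Si:6]Cl.COc1cccc([SiH3:5])c1`

Two chlorine atoms are the only substituents on Si6 of `Cl[Si:6]Cl`. Si5 of `COc1cccc([SiH3:5])c1` carries three hydrogens, H5 among them, and a benzene ring, and a methoxy group stands meta to Si5 on that ring. The step as drawn is `Cl[Si:6]Cl.COc1cccc([SiH3:5])c1>>COc1cccc([SiH2:5][SiH:6](Cl)Cl)c1`. Si6 has two bonds on the left and four on the right, where it holds both chlorine atoms, Si5 and the former H5. Si5 has four bonds on each side: to its ring carbon, to two hydrogens that stay in place, and to H5 on the left but Si6 on the right. The Si6-Si5 bond forms, the Si6-H5 bond forms, and the Si5-H5 bond breaks. As drawn, from left to right, this step is an insertion of a silylene into the Si-H bond of a hydrosilane.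

The saddle point and the minima on both sides were optimised at B3LYP-D3(BJ)/def2-SVP, and the other levels discussed here are single points on those structures. The questions are therefore narrow ones about this saddle point. How high is the barrier at the level of the optimisation? What does each single-point level give for the barrier and for the reaction energy? How far does each barrier lie from the first value?

Here the level is B3LYP-D3(BJ)/def2-SVP in the gas phase, energies are told in electronic energy and a barrier is measured from the separated molecules, save where something else is named. The calculation puts the step at a 14.0 kcal/mol barrier in electronic energy above the separated molecules at B3LYP-D3(BJ)/def2-SVP in the gas phase. The step as a whole comes to a reaction energy of -36.5 kcal/mol in electronic energy between the separate, relaxed molecules of the two sides at B3LYP-D3(BJ)/def2-SVP in the gas phase.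

Next in order, a single point on those structures yields a 15.0 kcal/mol barrier in electronic energy above the separated molecules at B3LYP-D3(BJ)/6-31G(d)//B3LYP-D3(BJ)/def2-SVP in the gas phase. For the whole step, the computed value is a reaction energy of -35.9 kcal/mol in electronic energy between the separate, relaxed molecules of the two sides at B3LYP-D3(BJ)/6-31G(d)//B3LYP-D3(BJ)/def2-SVP in the gas phase. From B3LYP-D3(BJ)/def2-SVP to B3LYP-D3(BJ)/6-31G(d)//B3LYP-D3(BJ)/def2-SVP the barrier, counted from the separated molecules, moves by 1.0 kcal/mol: the two values count as about the same; both barriers are in electronic energy in the gas phase.

The remaining single point on those structures yields a 14.5 kcal/mol barrier in electronic energy above the separated molecules at ωB97X-D/6-311+G(d,p)//B3LYP-D3(BJ)/def2-SVP in the gas phase. For the whole step, this calculation has a reaction energy of -37.9 kcal/mol in electronic energy between the separate, relaxed molecules of the two sides at ωB97X-D/6-311+G(d,p)//B3LYP-D3(BJ)/def2-SVP in the gas phase. From B3LYP-D3(BJ)/def2-SVP to ωB97X-D/6-311+G(d,p)//B3LYP-D3(BJ)/def2-SVP the barrier, counted from the separated molecules, moves by 0.5 kcal/mol: the two values count as about the same; both barriers are in electronic energy in the gas phase.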